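A: Here is the step: `CO[CH2:4][C:5]1([N+:1](=[O:2])[O-:6])CCCC1>>CO[CH:4]=[C:5]1CCCC1.[N:1](=[O:2])[OH:6]`. C4 carries the methoxy group and the hydrogen H4. Next to it stands C5, a ring carbon that bears the nitro group through N1, and O6 is one oxygen of that nitro group.

B: And the ring?

A: It has five carbons as drawn, and the product keeps it.

B: Which bonds change?

A: H4-C4 and C5-N1 break, H4-O6 forms, and C4-C5 rises to a double bond. As drawn, from left to right, this step is a five-centre loss of nitrous acid from a nitroalkane.

B: How high is the barrier, and which barrier do you mean? One saddle point can carry several numbers. How far does the number move with the kind of energy, and how far with the level?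

A: We need a convention: what follows is electronic energy at ωB97M-V/def2-TZVP on geometries from B3LYP-D3(BJ)/def2-SVP in the gas phase, with each barrier counted from the reactant at its lowest located minimum, wherever nothing else is named. On that footing the step faces a barrier that comes to 47.2 kcal/mol above the reactant at its lowest located minimum, in electronic energy at ωB97M-V/def2-TZVP//B3LYP-D3(BJ)/def2-SVP in the gas phase.

B: Begin the walk there. What comes with zero-point energy?

A: That correction leaves a barrier that comes to 41.8 kcal/mol above the reactant at its lowest located minimum, in electronic energy with zero-point energy at ωB97M-V/def2-TZVP//B3LYP-D3(BJ)/def2-SVP in the gas phase.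

B: Enthalpy?

A: Here the step shows a barrier that comes to 42.1 kcal/mol above the reactant at its lowest located minimum, in enthalpy at ωB97M-V/def2-TZVP//B3LYP-D3(BJ)/def2-SVP in the gas phase.

B: And free energy?

A: Next comes a barrier that comes to 41.7 kcal/mol above the reactant at its lowest located minimum, in free energy (harmonic, 1 atm) at ωB97M-V/def2-TZVP//B3LYP-D3(BJ)/def2-SVP in the gas phase.

B: What do the low modes do?

A: Their treatment brings a barrier that comes to 41.5 kcal/mol above the reactant at its lowest located minimum, in free energy (low modes after Grimme, 1 atm) at ωB97M-V/def2-TZVP//B3LYP-D3(BJ)/def2-SVP in the gas phase.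

B: That leaves the standard state. What is it?

A: The standard state fixes the concentration of each dissolved species to which a free energy refers. With that change the step shows a barrier that comes to 41.7 kcal/mol above the reactant at its lowest located minimum, in free energy (harmonic, 1 M) at ωB97M-V/def2-TZVP//B3LYP-D3(BJ)/def2-SVP in the gas phase. Its partner is a barrier that comes to 41.5 kcal/mol above the reactant at its lowest located minimum, in free energy (low modes after Grimme, 1 M) at ωB97M-V/def2-TZVP//B3LYP-D3(BJ)/def2-SVP in the gas phase.

B: Now keep the geometries and change the level. What does each one give?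

A: With the saddle point and the minima on both sides kept as optimised at B3LYP-D3(BJ)/def2-SVP, the barrier in electronic energy above the reactant at its lowest located minimum in the gas phase comes to 43.1 kcal/mol at B3LYP-D3(BJ)/def2-SVP, 44.5 kcal/mol at B3LYP-D3(BJ)/6-31G(d), 44.7 kcal/mol at PBE0-D3(BJ)/def2-TZVP, 46.3 kcal/mol at ωB97X-D/6-311+G(d,p) and 47.2 kcal/mol at ωB97M-V/def2-TZVP.

B: And against the geometry's own level?

A: In electronic energy in the gas phase, the change from B3LYP-D3(BJ)/def2-SVP to B3LYP-D3(BJ)/6-31G(d)//B3LYP-D3(BJ)/def2-SVP raises the barrier, counted from the reactant at its lowest located minimum, by 1.4 kcal/mol.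

B: The next one?

A: In electronic energy in the gas phase, the change from B3LYP-D3(BJ)/def2-SVP to PBE0-D3(BJ)/def2-TZVP//B3LYP-D3(BJ)/def2-SVP raises the barrier, counted from the reactant at its lowest located minimum, by 1.6 kcal/mol.

B: And the next?

A: In electronic energy in the gas phase, the change from B3LYP-D3(BJ)/def2-SVP to ωB97X-D/6-311+G(d,p)//B3LYP-D3(BJ)/def2-SVP raises the barrier, counted from the reactant at its lowest located minimum, by 3.2 kcal/mol.

B: Where does the step lead?

A: The step has a 14.9 kcal/mol reaction energy between the minima at the two ends of the path, in electronic energy at B3LYP-D3(BJ)/def2-SVP in the gas phase. The same path shows a 13.2 kcal/mol reaction energy between the minima at the two ends of the path, in electronic energy at ωB97M-V/def2-TZVP//B3LYP-D3(BJ)/def2-SVP in the gas phase.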